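Let me start with the drawing. The reaction is `C[C:1](=[O:8])[O:4][C@@H:6](C=O)[CH2:5]c1ccco1>>C[C:1]([OH:8])=[O:4].O=C/[CH:6]=[CH:5]\c1ccco1`. On the left stands one ester. C6 carries the ester oxygen O4 and a formyl group. C5 sits next to it and carries the furan ring and H5. C1 is the carbonyl carbon of the ester, and O8 is its carbonyl oxygen.

Now the bonds. H5-O8 forms. H5-C5 breaks. C6-O4 breaks. C5-C6 rises to a double bond. O4-C1 gains double-bond character. C1-O8 drops to a single bond.

The step drawn here, read from left to right, is an ester pyrolysis (syn elimination of an acid from a carboxylic or carbonic ester).

I commit to that step and turn to the calculation. The saddle point and the minima on both sides were optimised at B3LYP-D3(BJ)/def2-SVP in the gas phase. At the saddle point the reacting atoms form a ring of six atoms. Every other level is a single point on those geometries. Two questions stay open. How high is the barrier? How far does the number differ from level to level?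

Unless something else is named, barriers are counted from the reactant at its lowest located minimum and given in electronic energy, in the gas phase, at B3LYP-D3(BJ)/def2-SVP.

I take the height first. The step carries a 49.0 kcal/mol barrier in electronic energy above the reactant at its lowest located minimum at B3LYP-D3(BJ)/def2-SVP in the gas phase. Now the single points, one name after another. The first of them yields a 52.1 kcal/mol barrier in electronic energy above the reactant at its lowest located minimum at B3LYP/6-31G(d)//B3LYP-D3(BJ)/def2-SVP in the gas phase. I move on and write down a 57.7 kcal/mol barrier in electronic energy above the reactant at its lowest located minimum at M06-2X/6-31G(d)//B3LYP-D3(BJ)/def2-SVP in the gas phase. Two remain. One gives a 53.7 kcal/mol barrier in electronic energy above the reactant at its lowest located minimum at ωB97X-D/def2-SVP//B3LYP-D3(BJ)/def2-SVP in the gas phase. The other brings a 54.0 kcal/mol barrier in electronic energy above the reactant at its lowest located minimum at ωB97X-D/6-311+G(d,p)//B3LYP-D3(BJ)/def2-SVP in the gas phase.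

Now the two ends of the reaction, in the same order of names. I start with a reaction energy that comes to 10.5 kcal/mol in electronic energy between the separate, relaxed molecules of the two sides at B3LYP-D3(BJ)/def2-SVP in the gas phase. I note a reaction energy that comes to 7.8 kcal/mol in electronic energy between the separate, relaxed molecules of the two sides at B3LYP/6-31G(d)//B3LYP-D3(BJ)/def2-SVP in the gas phase. The third entry is a reaction energy that comes to 18.5 kcal/mol in electronic energy between the separate, relaxed molecules of the two sides at M06-2X/6-31G(d)//B3LYP-D3(BJ)/def2-SVP in the gas phase. The fourth is a reaction energy that comes to 15.0 kcal/mol in electronic energy between the separate, relaxed molecules of the two sides at ωB97X-D/def2-SVP//B3LYP-D3(BJ)/def2-SVP in the gas phase. I close this row with a reaction energy that comes to 11.2 kcal/mol in electronic energy between the separate, relaxed molecules of the two sides at ωB97X-D/6-311+G(d,p)//B3LYP-D3(BJ)/def2-SVP in the gas phase.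

That leaves the second question, and I set each single point against the geometry's own level, one by one. I begin here: in electronic energy in the gas phase, the change from B3LYP-D3(BJ)/def2-SVP to B3LYP/6-31G(d)//B3LYP-D3(BJ)/def2-SVP raises the barrier, counted from the reactant at its lowest located minimum, by 3.1 kcal/mol. For the second name, in electronic energy in the gas phase, the change from B3LYP-D3(BJ)/def2-SVP to M06-2X/6-31G(d)//B3LYP-D3(BJ)/def2-SVP raises the barrier, counted from the reactant at its lowest located minimum, by 8.7 kcal/mol. For the third, in electronic energy in the gas phase, the change from B3LYP-D3(BJ)/def2-SVP to ωB97X-D/def2-SVP//B3LYP-D3(BJ)/def2-SVP raises the barrier, counted from the reactant at its lowest located minimum, by 4.7 kcal/mol. For the fourth, in electronic energy in the gas phase, the change from B3LYP-D3(BJ)/def2-SVP to ωB97X-D/6-311+G(d,p)//B3LYP-D3(BJ)/def2-SVP raises the barrier, counted from the reactant at its lowest located minimum, by 5.0 kcal/mol.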